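How high is the climb when a hydrogen moves from sulfur to silicon, and what else changes with that climb when we swap only the group at the end of a chain?

We put the 4-chlorophenyl member on the board: `C[Si-:6](C)[S@H+:2]CCc1ccc(Cl)cc1>>C[SiH:6](C)[S:2]CCc1ccc(Cl)cc1`. On the left, Si6 carries two methyl groups and is drawn with a minus sign. It is bonded to S2, which is drawn with a plus sign and carries H2 and a two-carbon chain. On the right both signs are gone, and the former H2 is bonded to Si6. Si6-H2 forms and S2-H2 breaks in the same step. All nine members share these atoms and these two bond changes.

What differs between them? Only the group on the end carbon of the chain, with two chain carbons between that group and S2. The tert-butyl member has no ring there: `C[Si-](C)[SH+]CCC(C)(C)C`. The other eight carry a halogenated phenyl ring, and we can sort them by the place of the halogen. The 4-fluorophenyl, 4-chlorophenyl and 4-bromophenyl members have it on the ring carbon opposite the chain. The 2-fluorophenyl and 2-chlorophenyl members have it on a ring carbon next to the one bearing the chain. The 3-fluorophenyl member has a fluorine between those two places, and the 3,5-difluorophenyl member has two such fluorines. The pentafluorophenyl member has fluorine on every free ring carbon: `C[Si-](C)[SH+]CCc1c(F)c(F)c(F)c(F)c1F`.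

So how high are the barriers, and does the place of the halogen show up in them? We fix one convention before any number goes on the board. The setting, unless another is named: electronic energy, ωB97M-V/def2-TZVP//B3LYP-D3(BJ)/def2-SVP, the gas phase, with a barrier measured from the reactant at its lowest located minimum.

Starting from the member already drawn, the barrier in electronic energy above the reactant at its lowest located minimum at ωB97M-V/def2-TZVP//B3LYP-D3(BJ)/def2-SVP in the gas phase for the 4-chlorophenyl member, 14.5 kcal/mol, is higher than that for the pentafluorophenyl member, 12.1 kcal/mol. Turning to the tert-butyl member, the barrier in electronic energy above the reactant at its lowest located minimum at ωB97M-V/def2-TZVP//B3LYP-D3(BJ)/def2-SVP in the gas phase for the tert-butyl member, 14.1 kcal/mol, and that for the 3,5-difluorophenyl member, 13.6 kcal/mol, are about the same. For a lone fluorine between the two places and a chlorine next to the chain, the barrier in electronic energy above the reactant at its lowest located minimum at ωB97M-V/def2-TZVP//B3LYP-D3(BJ)/def2-SVP in the gas phase for the 3-fluorophenyl member, 13.6 kcal/mol, and that for the 2-chlorophenyl member, 14.2 kcal/mol, are about the same. With two halogens opposite the chain, the barrier in electronic energy above the reactant at its lowest located minimum at ωB97M-V/def2-TZVP//B3LYP-D3(BJ)/def2-SVP in the gas phase for the 4-bromophenyl member, 13.7 kcal/mol, and that for the 4-fluorophenyl member, 13.5 kcal/mol, are about the same. The remaining member comes in with a barrier of 14.7 kcal/mol in electronic energy above the reactant at its lowest located minimum at ωB97M-V/def2-TZVP//B3LYP-D3(BJ)/def2-SVP in the gas phase for the 2-fluorophenyl member. The nine values span a range of 2.6 kcal/mol between the lowest and the highest value of the barrier in electronic energy above the reactant at its lowest located minimum at ωB97M-V/def2-TZVP//B3LYP-D3(BJ)/def2-SVP in the gas phase in the series.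

What else changes from member to member? We take one quantity at a time, and we begin with the bond being made at the transition state. The optimised structures arrange the members in rising order of the length of Si6-H2 at the transition state: the 2-chlorophenyl member, 1.67 Å, and the 3,5-difluorophenyl member, 1.67 Å, and the 3-fluorophenyl member, 1.67 Å, and the 4-bromophenyl member, 1.67 Å, and the 4-chlorophenyl member, 1.67 Å, about the same; the 2-fluorophenyl member, 1.71 Å, and the 4-fluorophenyl member, 1.71 Å, and the pentafluorophenyl member, 1.71 Å, and the tert-butyl member, 1.71 Å, about the same.

Now the bond that H2 leaves. The calculation arranges the members in rising order of the length of S2-H2 at the transition state: the pentafluorophenyl member, 1.59 Å, and the tert-butyl member, 1.59 Å, and the 2-fluorophenyl member, 1.60 Å, and the 4-fluorophenyl member, 1.60 Å, about the same; the 2-chlorophenyl member, 1.65 Å, and the 3-fluorophenyl member, 1.65 Å, and the 3,5-difluorophenyl member, 1.66 Å, and the 4-bromophenyl member, 1.66 Å, and the 4-chlorophenyl member, 1.66 Å, about the same.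

How far have these two bonds come at that point? We need a second convention here. By bond order is meant the Wiberg bond order in the IAO basis, by charge the IAO charge, at B3LYP-D3(BJ)/def2-SVP. On average the two forming and breaking bonds stand at 53% of their change in bond order at the transition state of the pentafluorophenyl member, and on average the two forming and breaking bonds stand at 60% of their change in bond order at the transition state of the 4-chlorophenyl member.

Does one of the two bonds run ahead of the other? Si6-H2 and S2-H2 are about equally far along at the transition state of the pentafluorophenyl member, and Si6-H2 and S2-H2 are about equally far along at the transition state of the 4-chlorophenyl member.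

Where on the path does the saddle point stand? The transition state of the pentafluorophenyl member is central, and the transition state of the 4-bromophenyl member is late.

Now the charge on the silicon at that point. The tert-butyl member shows 0.50 e on Si6 at the transition state of the tert-butyl member, and the 4-chlorophenyl member shows 0.55 e on Si6 at the transition state of the 4-chlorophenyl member.

Finally we look at the whole step, from left to right of the drawing. The pentafluorophenyl structures come with a reaction energy for the pentafluorophenyl member of -56.8 kcal/mol in electronic energy between the reactant and the product, each at its lowest located minimum at ωB97M-V/def2-TZVP//B3LYP-D3(BJ)/def2-SVP in the gas phase. The tert-butyl structures come with a reaction energy for the tert-butyl member of -54.1 kcal/mol in electronic energy between the reactant and the product, each at its lowest located minimum at ωB97M-V/def2-TZVP//B3LYP-D3(BJ)/def2-SVP in the gas phase.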